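The forecaster could see the structures, the bonds that change, the level and the medium. It could see no number of the calculation. I start where it started, with the drawing: `CC(C)(C)c1ccc(-[c:6]2[n:1][s:8][c:4](=O)[o:5]2)o1>>CC(C)(C)c1ccc([C:6]#[N+:1][S-:8])o1.O=[C:4]=[O:5]`. As drawn, from left to right, this step is a loss of carbon dioxide from a 1,3,4-oxathiazol-2-one to a nitrile sulfide.

I read the ring on the left. It has five atoms: C6, N1, S8, C4 and O5. C6 carries the furan ring, and the furan ring carries the tert-butyl group. C4 carries the carbonyl oxygen. Two bonds break: C6-O5 and S8-C4. No bond forms as drawn. I follow the atoms across the arrow. C4 starts with three neighbours: S8, O5 and the carbonyl oxygen. On the right it has two neighbours, both oxygen, and that unit is carbon dioxide. C6 stays on the furan ring and keeps N1. The drawing now shows C6-N1 as a triple bond. S8 starts with two ring neighbours and ends with N1 alone. It bears the formal negative charge, and N1 bears the formal positive one. The furan ring and its tert-butyl group stand outside both breaking bonds. That is all the drawing gives me.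

What would someone make of this with the structures alone? The forecaster judged S8-C4 the weaker and longer bond, so it expected that bond to be stretched further. The forecaster judged C6-O5 shorter and stronger. It expected a smaller stretch there, since C6 should keep some bonding to O5 until the nitrile character on C6-N1 is nearly built. The forecaster reasoned that the products would be a dipole of high energy plus carbon dioxide. It concluded that the step would be endothermic and that the transition state would sit on the product side. The forecaster reasoned that the concerted formation of carbon dioxide would bring the barrier below that of a plain homolysis.

I stop reasoning here and turn to the calculation. I take the energies now. Energies are given in electronic energy with zero-point energy at ωB97M-V/def2-TZVP//B3LYP-D3(BJ)/def2-SVP in the gas phase, unless something else is named, and a barrier is counted from the minimum at the reactant end of the path. I begin with the two ends: the calculation yields a reaction energy in electronic energy with zero-point energy between the minima at the two ends of the path at ωB97M-V/def2-TZVP//B3LYP-D3(BJ)/def2-SVP in the gas phase that comes to 15.6 kcal/mol. Now the climb. The step has a 39.9 kcal/mol barrier in electronic energy with zero-point energy above the minimum at the reactant end of the path at ωB97M-V/def2-TZVP//B3LYP-D3(BJ)/def2-SVP in the gas phase. The blind forecast of 34.0 kcal/mol for the barrier in electronic energy with zero-point energy above the minimum at the reactant end of the path at ωB97M-V/def2-TZVP//B3LYP-D3(BJ)/def2-SVP in the gas phase came out 5.9 kcal/mol too low.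

Next comes the geometry, one bond at a time. The path begins with C6-O5 measuring 1.37 Å at the reactant end of the path, and then comes C6-O5 measuring 2.04 Å at the transition state. For this distance, the forecast of 1.92 Å for C6-O5 came out 0.12 Å too short, which counts as a hit. Now the sulfur-carbon bond. The path begins with S8-C4 measuring 1.79 Å at the reactant end of the path, and then comes S8-C4 measuring 2.16 Å at the transition state. The forecast of 2.50 Å for S8-C4 came out 0.34 Å too long. The guess that S8-C4 would be stretched further did not hold: C6-O5 lengthens more.

Lengths alone leave me short of an answer, so I move on to how the bonding changes. By bond order is meant the Wiberg bond order in the IAO basis, by charge the IAO charge, at B3LYP-D3(BJ)/def2-SVP. The path has a single stage. Along the path C6-O5 changes before S8-C4. I write down the four bonds I care about. The structure carries a C6-O5 bond order of 0.28 at the transition state and an S8-C4 bond order of 0.55. Beside them stand a C6-N1 bond order of 2.18 and a C4-O5 bond order of 1.53.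

And the charges? I pair each atom with itself along the path. For the sulfur I note S8 with a charge of 0.35 e at the reactant end of the path, then S8 with a charge of 0.12 e at the transition state. For the carbon that leaves with the oxygens I note C4 with a charge of 0.37 e at the reactant end of the path, then C4 with a charge of 0.50 e at the transition state. The ring oxygen gives O5 with a charge of -0.30 e at the reactant end of the path, then O5 with a charge of -0.43 e at the transition state.

One question remains: how far along the path does the saddle point stand? I take each breaking bond in turn. C6-O5 has covered 73% of the way to its product bond order. S8-C4 has covered 47% of the way to its product bond order. On average the two breaking bonds stand at 60% of their change in bond order. The blind forecast that the transition state would be late holds: this is a late transition state.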